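`CS[C:5](=[S:4])[O:7][c:1]1ccccc1C1OCCO1`

The bonds to be made and broken are C1-S4 and C1-O7, in the reaction `CS[C:5](=[S:4])[O:7][c:1]1ccccc1C1OCCO1>>CS[C:5]([S:4][c:1]1ccccc1C1OCCO1)=[O:7]`. As drawn, from left to right, this step is a 1,3 shift of an aryl group from oxygen to sulfur in O-aryl thiono compounds.

The reactant is a dithiocarbonate of the thiono type. Its carbon C5 carries three heteroatoms: the sulfur S4 by a double bond, the oxygen O7 by a single bond, and the sulfur of a methylthio group by a single bond. O7 has two bonded partners, C5 and C1, and C1 is a carbon of a benzene ring. S4 has one partner, C5. The product is an isomer of the reactant, a dithiocarbonate of the carbonyl type. In it, O7 is a terminal oxygen on C5, and S4 has two bonded partners, C5 and C1. C1-S4 is the new bond, between the ring carbon and sulfur, and C1-O7 is lost. O7-C5 rises to a double bond, and C5-S4 drops to a single bond. C1 bears no hydrogen on either side of the step: its other neighbours are two carbons of the benzene ring. One of those neighbours carries an acetal carbon, which bears one hydrogen and two oxygens. A two-carbon bridge joins these two oxygens, and the result is a five-membered dioxolane ring. All atoms in both structures are drawn without formal charge.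

The geometries come from B3LYP-D3(BJ)/def2-SVP and stay the same at both levels; each reaction energy is taken between the reactant and the product, each at its lowest located minimum; the energies are electronic, in the gas phase. At B3LYP-D3(BJ)/def2-SVP this step's reaction energy is -11.7 kcal/mol; at ωB97M-V/def2-TZVP it is -13.8 kcal/mol: a shift of -2.1 kcal/mol. Among the 253 steps counted for this class, the shift has a median of -1.4 kcal/mol, eight of ten from -1.9 kcal/mol to -1.0 kcal/mol; this step, one of those counted, lies under that span. With a further step of this class in hand, take 1.4 kcal/mol off its reaction energy at B3LYP-D3(BJ)/def2-SVP to estimate the one at ωB97M-V/def2-TZVP, usually to within 0.5 kcal/mol, as far as that span reaches from the median; such a margin covers the move from one level to the other and says nothing of the error left at the second. Worked on this step, -11.7 kcal/mol less 1.4 kcal/mol makes -13.1 kcal/mol; the calculation at ωB97M-V/def2-TZVP has -13.8 kcal/mol, 0.7 kcal/mol away, outside the margin; if the 1.4 kcal/mol is left out, the gap comes to 2.1 kcal/mol.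

How often such an estimate holds was counted on some computed cases of the class; for further cases it may hold less often.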